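You start from the groups as drawn: `C[C:3]1(C)[S:8][CH:9]=[CH:5][CH:4]=[C:7]1C(F)(F)F>>C[C:3](C)=[C:7](C(F)(F)F)/[CH:4]=[CH:5]\[CH:9]=[S:8]`. Which groups stand at the reacting atoms? C3 carries two methyl groups, and its neighbour C7 carries a trifluoromethyl group. As drawn, from left to right, this step is a six-electron ring opening of a 2H-thiopyran, in which the bond from sulfur to the saturated ring carbon breaks, to an open-chain thiocarbonyl compound with a cis middle double bond. What is the molecule on the left? It is a ring of six atoms, one sulfur and five carbons, with two double bonds. S8 is bonded to C3 and to C9 in that ring. And the molecule on the right? It is an open chain with three double bonds, running from C3 at one end to S8 at the other. Which bond is gone? S8-C3 breaks. Which bond is new? Between atoms that were apart on the left, none: every link on the right joins two atoms that are already bonded on the left. What you see instead is a change of order along the chain. S8-C9 rises to a double bond, C3-C7 rises to a double bond, and C4-C5 rises to a double bond, while C7-C4 drops to a single bond and C5-C9 drops to a single bond. On the right, S8 has C9 as its sole partner. C9, C5 and C4 each bear one hydrogen. By reaction energy is meant the difference between the reactant and the product, each at its lowest located minimum; the energies are electronic, in the gas phase; only the level of the energy changes: the geometries are those of B3LYP-D3(BJ)/def2-SVP. This step's reaction energy reads 20.6 kcal/mol at M06-2X/def2-TZVP and 22.0 kcal/mol at ωB97M-V/def2-TZVP: the reaction energy shifts by +1.4 kcal/mol. In this class, with 290 steps counted, the shift has a median of +1.4 kcal/mol, eight of ten from +0.8 kcal/mol to +1.7 kcal/mol; this step, one of those counted, lies inside that span. For a further step in this class, the estimate of the reaction energy at ωB97M-V/def2-TZVP is the value at M06-2X/def2-TZVP plus 1.4 kcal/mol; the margin is 0.6 kcal/mol (how far the span above reaches from its median); that margin is on the change of level alone. On this step 20.6 kcal/mol plus 1.4 kcal/mol gives 22.0 kcal/mol, which is the value computed at ωB97M-V/def2-TZVP to the tenth.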